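Let us put the step on the board, `C[CH2:8][OH:4].N#CC[N:7]=[CH2:1]>>C[CH:8]=[O:4].N#CC[NH:7][CH3:1]`, and name the bonds that have to change: H8-C1 and H4-N7 form, H8-C8 and O4-H4 break. Two hydrogens leave the alcohol, H8 from C8 and H4 from O4, and they arrive on the two ends of the carbon-nitrogen double bond, the former H8 on C1 and the former H4 on N7. As drawn, from left to right, this step is an uncatalysed transfer of two hydrogens from an alcohol to an imine. Reading across the arrow, C8-O4 rises to a double bond and C1-N7 drops to a single bond. We can write the two sides out plainly: the alcohol `CCO` and the imine `C=NCC#N` on the left, `CC=O` and `CNCC#N` on the right. The methyl group and the cyano group ride along, and none of the four bonds we named belongs to them.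

The drawing hands us no energy, and we have to ask for it. How high does the saddle point stand above the separated molecules? What separates the two sides of the step? And how far do those two numbers differ from level to level?

We have one set of structures to work with. The saddle point and the minima on both sides are optimised at B3LYP-D3(BJ)/def2-SVP, and every other level on our list is a single point on those geometries. Unless something else is named, barriers are counted from the separated molecules and given in electronic energy, in the gas phase, at B3LYP-D3(BJ)/def2-SVP. Where the structures were found, the step carries a barrier of 17.8 kcal/mol in electronic energy above the separated molecules at B3LYP-D3(BJ)/def2-SVP in the gas phase. The whole step comes out with a -12.2 kcal/mol reaction energy in electronic energy between the separate, relaxed molecules of the two sides at B3LYP-D3(BJ)/def2-SVP in the gas phase.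

From here on we hold the structures still, and only the level changes. We start by keeping the basis set and taking the dispersion term away, which brings us to B3LYP/def2-SVP. What does the saddle point come to now? The single point carries a barrier of 23.1 kcal/mol in electronic energy above the separated molecules at B3LYP/def2-SVP//B3LYP-D3(BJ)/def2-SVP in the gas phase. At B3LYP-D3(BJ)/def2-SVP, in electronic energy, the D3(BJ) dispersion term lowers the barrier, counted from the separated molecules, by 5.3 kcal/mol. The two sides of the step stand at a -12.1 kcal/mol reaction energy in electronic energy between the separate, relaxed molecules of the two sides at B3LYP/def2-SVP//B3LYP-D3(BJ)/def2-SVP in the gas phase.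

Next we restore the dispersion term and change the basis set. What does B3LYP-D3(BJ)/6-31G(d) make of the same saddle point? Here we have a barrier of 20.4 kcal/mol in electronic energy above the separated molecules at B3LYP-D3(BJ)/6-31G(d)//B3LYP-D3(BJ)/def2-SVP in the gas phase. With B3LYP-D3(BJ)/def2-SVP as the reference, B3LYP-D3(BJ)/6-31G(d)//B3LYP-D3(BJ)/def2-SVP gives a barrier, counted from the separated molecules, that is 2.6 kcal/mol higher, in electronic energy in the gas phase. The companion number for the whole step is a -12.6 kcal/mol reaction energy in electronic energy between the separate, relaxed molecules of the two sides at B3LYP-D3(BJ)/6-31G(d)//B3LYP-D3(BJ)/def2-SVP in the gas phase.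

Now we stay with that basis set and pass from one functional to another. What does M06-2X/6-31G(d) make of the same saddle point? The saddle point carries a barrier of 25.1 kcal/mol in electronic energy above the separated molecules at M06-2X/6-31G(d)//B3LYP-D3(BJ)/def2-SVP in the gas phase. With B3LYP-D3(BJ)/def2-SVP as the reference, M06-2X/6-31G(d)//B3LYP-D3(BJ)/def2-SVP gives a barrier, counted from the separated molecules, that is 7.3 kcal/mol higher, in electronic energy in the gas phase. For the whole step we write down a -11.4 kcal/mol reaction energy in electronic energy between the separate, relaxed molecules of the two sides at M06-2X/6-31G(d)//B3LYP-D3(BJ)/def2-SVP in the gas phase.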